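Bonds to make and break, read off `c1ccc(O/[CH:2]=[CH:7]/[CH2:3][SiH3:1])cc1>>c1ccc(O[C@@H:2]([SiH3:1])[CH:7]=[CH2:3])cc1`: Si1-C2 forms and Si1-C3 breaks. As drawn, from left to right, this step is a 1,3-silyl shift of an allylsilane. Left side: the reactant is a three-carbon chain, C2, C7, C3, with a phenoxy group on C2 and a silyl group on C3. C2 and C7 share the double bond, drawn trans, and C7 is tied to C3 by a single bond. C3 is a methylene carbon, holding Si1 and two hydrogens. C2 carries the oxygen and one hydrogen, and C7 carries one hydrogen. Right side: in the product, C2 holds four different groups: the phenoxy oxygen, Si1, a hydrogen and the vinyl group made of C7 and C3. C2 is a stereocentre here, drawn as a single enantiomer, and the reactant has none. Si1 passes from C3 to C2, the carbon that bears the oxygen. C3-C7 rises to a double bond and C7-C2 drops to a single bond. The new double bond ends the chain, with C3 as a terminal methylene carbon. By reaction energy is meant the difference between the reactant and the product, each at its lowest located minimum; the energies are electronic, in the gas phase; both levels are run on one set of geometries, from B3LYP-D3(BJ)/def2-SVP. This step's reaction energy is 7.9 kcal/mol at B3LYP/def2-SVP and 5.7 kcal/mol at B3LYP-D3(BJ)/def2-SVP: a shift of -2.2 kcal/mol. Among the 227 steps counted for this class, the median shift is -2.0 kcal/mol and eight of ten fall between -2.8 kcal/mol and -0.7 kcal/mol; among those counted, this step lies inside that span. For a further step in this class, the class's rule gives its reaction energy at B3LYP-D3(BJ)/def2-SVP as the one at B3LYP/def2-SVP less 2.0 kcal/mol, with a margin of 1.3 kcal/mol (how far the span above reaches from its median); what the margin covers is the shift's spread among the counted steps, not the error of either level. Applied to this step, the rule turns 7.9 kcal/mol into 5.9 kcal/mol (less 2.0 kcal/mol), where B3LYP-D3(BJ)/def2-SVP gives 5.7 kcal/mol; the difference, 0.2 kcal/mol, is inside the margin.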